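`N#Cc1cccc([C:2]2=[CH:6][CH:5]=[CH:9][CH2:1][S:10](=O)(=O)[CH2:7]2)c1`

The bonds to be broken are C1-S10 and C7-S10, in this reaction: `N#Cc1cccc([C:2]2=[CH:6][CH:5]=[CH:9][CH2:1][S:10](=O)(=O)[CH2:7]2)c1>>N#Cc1cccc([C:2](/[CH:6]=[CH:5]\[CH:9]=[CH2:1])=[CH2:7])c1.O=[S:10]=O`. As drawn, from left to right, this step is a cheletropic loss of sulfur dioxide from a 2,7-dihydrothiepine 1,1-dioxide to a hexa-1,3,5-triene whose middle double bond is cis along the chain.

The left side is one molecule, built on a seven-membered ring of six carbons and one sulfur. Starting from S10, the ring runs through C1, C9, C5, C6, C2 and C7 and back to S10. S10 carries two oxygens, each by a double bond, and its two ring neighbours, C1 and C7, are methylene carbons. The ring has two carbon-carbon double bonds, C9-C5 and C6-C2, joined through the single bond C5-C6. C9, C5 and C6 each carry one hydrogen. C2 carries no hydrogen; its substituent outside the ring is a benzene ring, with a cyano group meta to the point of attachment.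

The right side is two separate molecules. One is sulfur dioxide, made of S10 and its two oxygens, bonded to no carbon. The other is an open chain of six carbons in the order C1, C9, C5, C6, C2, C7, with C1 and C7 as its two methylene ends. All the new bonding lies between carbons that were already joined. C1-C9 rises to a double bond, C5-C6 rises to a double bond, and C2-C7 rises to a double bond. C9-C5 drops to a single bond, as does C6-C2. In the chain, the benzene ring stands on the inner carbon C2, next to the methylene end C7.

Reaction energies are differences between the separate, relaxed molecules of the two sides; all energies are electronic energies in the gas phase; the two levels differ in how the energy is computed, not in the structures: the geometries are those of B3LYP-D3(BJ)/def2-SVP. The reaction energy of this step is 17.0 kcal/mol at B3LYP-D3(BJ)/def2-SVP, 19.1 kcal/mol at B3LYP-D3(BJ)/def2-TZVP, a shift of +2.1 kcal/mol. Over 137 counted steps of this class, shifts run from +1.7 kcal/mol to +3.9 kcal/mol in eight cases of ten, with a median of +3.2 kcal/mol; among those counted, this step lies inside that span. As to a further step of the class, the reaction energy at B3LYP-D3(BJ)/def2-TZVP is estimated as the one at B3LYP-D3(BJ)/def2-SVP plus 3.2 kcal/mol, usually to within 1.5 kcal/mol, that span's farthest reach from its median; it is the shift's spread that the margin measures: how near either level comes to the true value is another matter. Worked on this step, 17.0 kcal/mol plus 3.2 kcal/mol makes 20.2 kcal/mol; the calculation at B3LYP-D3(BJ)/def2-TZVP has 19.1 kcal/mol; the difference, 1.1 kcal/mol, is inside the margin.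

How often such an estimate holds was counted on some computed cases of the class; for further cases it may hold less often.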